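The question is how high the barrier of the step `C[C@:1]1(C2CC2)[CH:5]=[CH:6][CH2:3][S:7]1(=O)=O>>C/[C:1](C1CC1)=[CH:5]/[CH:6]=[CH2:3].O=[S:7]=O` stands, and by how much that number differs from level to level.

In the reactant, C1 carries a methyl group and a cyclopropyl group and is bonded to S7. C3 is a methylene carbon, also bonded to S7, and S7 carries two oxygens. C5 and C6, joined by a double bond as drawn, link C1 to C3, so the ring has five atoms. The bonds C1-S7 and C3-S7 break, and S7 leaves with its two oxygens as `O=S=O`. In the carbon chain, C1-C5 rises to a double bond, C6-C3 rises to a double bond, and C5-C6 drops to a single bond, which gives the product `C=C/C=C(/C)C1CC1`. As drawn, from left to right, this step is a cheletropic loss of sulfur dioxide from a 3-sulfolene to a diene.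

The saddle point and the minima on both sides were optimised at B3LYP-D3(BJ)/def2-SVP in the gas phase, and every other level here is a single point on those geometries. What barrier does the geometry's own level give? What do the single points give for this one saddle point? By how much does each differ from the geometry's own level?

Energies are given in electronic energy at B3LYP-D3(BJ)/def2-SVP in the gas phase, unless something else is named, and a barrier is counted from the reactant at its lowest located minimum. The geometry's own level brings a barrier in electronic energy above the reactant at its lowest located minimum at B3LYP-D3(BJ)/def2-SVP in the gas phase that comes to 20.5 kcal/mol. The first single point gives a barrier in electronic energy above the reactant at its lowest located minimum at B3LYP-D3(BJ)/6-31G(d)//B3LYP-D3(BJ)/def2-SVP in the gas phase that comes to 22.6 kcal/mol. The next one gives a barrier in electronic energy above the reactant at its lowest located minimum at M06-2X/6-31G(d)//B3LYP-D3(BJ)/def2-SVP in the gas phase that comes to 30.5 kcal/mol. Beside it stands a barrier in electronic energy above the reactant at its lowest located minimum at M06-2X/6-311+G(d,p)//B3LYP-D3(BJ)/def2-SVP in the gas phase that comes to 28.5 kcal/mol. The remaining two single points give a barrier in electronic energy above the reactant at its lowest located minimum at ωB97X-D/def2-SVP//B3LYP-D3(BJ)/def2-SVP in the gas phase that comes to 29.4 kcal/mol and a barrier in electronic energy above the reactant at its lowest located minimum at ωB97M-V/def2-TZVP//B3LYP-D3(BJ)/def2-SVP in the gas phase that comes to 34.1 kcal/mol.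

What separates the two sides of the step? The reactant and the separated products are linked by a 10.3 kcal/mol reaction energy in electronic energy between the separate, relaxed molecules of the two sides at B3LYP-D3(BJ)/def2-SVP in the gas phase. Next stands a 12.4 kcal/mol reaction energy in electronic energy between the separate, relaxed molecules of the two sides at B3LYP-D3(BJ)/6-31G(d)//B3LYP-D3(BJ)/def2-SVP in the gas phase. Then come a 17.3 kcal/mol reaction energy in electronic energy between the separate, relaxed molecules of the two sides at M06-2X/6-31G(d)//B3LYP-D3(BJ)/def2-SVP in the gas phase and a 15.7 kcal/mol reaction energy in electronic energy between the separate, relaxed molecules of the two sides at M06-2X/6-311+G(d,p)//B3LYP-D3(BJ)/def2-SVP in the gas phase. The remaining two are a 14.0 kcal/mol reaction energy in electronic energy between the separate, relaxed molecules of the two sides at ωB97X-D/def2-SVP//B3LYP-D3(BJ)/def2-SVP in the gas phase and a 17.9 kcal/mol reaction energy in electronic energy between the separate, relaxed molecules of the two sides at ωB97M-V/def2-TZVP//B3LYP-D3(BJ)/def2-SVP in the gas phase.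

Now the shifts of the barrier, in the same order of single points. Going from B3LYP-D3(BJ)/def2-SVP to B3LYP-D3(BJ)/6-31G(d)//B3LYP-D3(BJ)/def2-SVP, in electronic energy in the gas phase, raises the barrier, counted from the reactant at its lowest located minimum, by 2.1 kcal/mol. Next, going from B3LYP-D3(BJ)/def2-SVP to M06-2X/6-31G(d)//B3LYP-D3(BJ)/def2-SVP, in electronic energy in the gas phase, raises the barrier, counted from the reactant at its lowest located minimum, by 10.1 kcal/mol. Beside that, going from B3LYP-D3(BJ)/def2-SVP to M06-2X/6-311+G(d,p)//B3LYP-D3(BJ)/def2-SVP, in electronic energy in the gas phase, raises the barrier, counted from the reactant at its lowest located minimum, by 8.0 kcal/mol. Then, going from B3LYP-D3(BJ)/def2-SVP to ωB97X-D/def2-SVP//B3LYP-D3(BJ)/def2-SVP, in electronic energy in the gas phase, raises the barrier, counted from the reactant at its lowest located minimum, by 8.9 kcal/mol. Finally, going from B3LYP-D3(BJ)/def2-SVP to ωB97M-V/def2-TZVP//B3LYP-D3(BJ)/def2-SVP, in electronic energy in the gas phase, raises the barrier, counted from the reactant at its lowest located minimum, by 13.7 kcal/mol.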